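Before trusting anything, look at the drawing: `[CH:9]#[N+:7][CH2-:3].C=CC[CH:8]=[CH2:1]>>C=CC[C@@H:8]1[CH2:3][N:7]=[CH:9][CH2:1]1`. Partner A is `[CH:9]#[N+:7][CH2-:3]`, which bears C3, N7 and C9, and partner B is `C=CC[CH:8]=[CH2:1]`, which bears C1 and C8. In partner A, C9 carries one hydrogen, C3 is a methylene end with the formal negative charge, and N7 between them has the formal positive charge. In partner B, C1 is a bare methylene end, while C8 carries a hydrogen and a three-carbon chain ending in a second double bond. That second double bond survives unchanged in the product. Which bonds have to change? C9-C1 forms, C3-C8 forms, N7-C9 drops from a triple to a double bond, and C1-C8 drops to a single bond. The drawn product is a five-membered ring with a carbon-nitrogen double bond. The step drawn here, read from left to right, is a 1,3-dipolar cycloaddition of a nitrile ylide to an alkene.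

What could be foreseen from this alone? The forecaster reasoned that the two ends of partner A differed in character and that the new bonds should not grow evenly. It reasoned that the occupied orbital of the alkene would have its larger lobe on C1, turned toward an electron-poor C9. The forecaster argued that C1 and C9 would be the easiest pair to bring together, since C9 carried only a hydrogen. The forecaster expected C3-C8 to get no electronic help from the chain on C8. C9-C1 should then be the shorter bond at the saddle point and the one further along. The forecaster judged that partner A would already be bent close to the shape it needs. It expected the climb from the weakly bound complex to cost little for that reason.

None of that is evidence yet, and what has to be known next is the geometry of the saddle point. The optimised structure, with a single imaginary frequency of 392i cm-1, has C9-C1 at 2.41 Å and C3-C8 at 2.47 Å at the transition state. For C9-C1, the forecast of 2.20 Å for C9-C1 turned out 0.21 Å too short. Now the other forming bond: the forecast of 2.45 Å for C3-C8 turned out 0.02 Å too short, which counts as a hit.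

Distances alone leave a question open: how far has each bond really come? By bond order is meant the Wiberg bond order in the IAO basis, at B3LYP-D3(BJ)/def2-SVP. The same structure has a bond order of 0.26 for C9-C1 at the transition state and a bond order of 0.24 for C3-C8. On average the two forming bonds stand at 25% of their change in bond order, and this is an early transition state. The blind forecast that C9-C1 would be further along than C3-C8 at the transition state does not hold: at the transition state, C9-C1 and C3-C8 are about equally far along. Is that balance only a snapshot of one point? Along the path C3-C8 and C9-C1 change together, and the path runs in one stage.

How high is the climb, then? What follows is electronic energy at ωB97M-V/def2-TZVP on geometries from B3LYP-D3(BJ)/def2-SVP in the gas phase, with each barrier counted from the complex of the two partners, wherever nothing else is named. The calculation gives a barrier of 11.2 kcal/mol at ωB97M-V/def2-TZVP//B3LYP-D3(BJ)/def2-SVP in the gas phase, in electronic energy, above the complex of the two partners. The blind forecast of 7.5 kcal/mol for the barrier in electronic energy above the complex of the two partners at ωB97M-V/def2-TZVP//B3LYP-D3(BJ)/def2-SVP in the gas phase turned out 3.7 kcal/mol too low.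

What does it cost to bend each partner into shape? The electronic distortion energy of partner B at B3LYP-D3(BJ)/def2-SVP in the gas phase, 4.3 kcal/mol, is smaller than that of partner A, 11.3 kcal/mol. Counted from the separated molecules, the 11.3 kcal/mol of electronic energy to distort partner A, the 4.3 kcal/mol of electronic energy to distort partner B and the electronic interaction energy of -10.3 kcal/mol between them add up to the barrier of 5.3 kcal/mol in electronic energy above the separated molecules at B3LYP-D3(BJ)/def2-SVP in the gas phase.

One question remains: where does the step end? It closes with a reaction energy of -73.1 kcal/mol at ωB97M-V/def2-TZVP//B3LYP-D3(BJ)/def2-SVP in the gas phase, in electronic energy, between the minima at the two ends of the path.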